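The forecaster has the structures in front of it, the list of bonds that change, the level of theory and the medium. It has no energy, no length and no bond order from the calculation. Let us put the same drawing on the board: `[CH2:6]=[CH2:4].[H]/N=C(/C)[C:9](=C)[NH2:3]>>[H]/N=C(/C)[C:9](=C)[CH2:4][CH2:6][NH2:3]`. Partner A is `[H]/N=C(/C)[C:9](=C)[NH2:3]`, which bears N3 and C9, and partner B is `[CH2:6]=[CH2:4]`, which bears C4 and C6.

We read the drawing together. In partner A, C9 carries the amino nitrogen N3, a methylene end joined by a double bond, and the imine carbon, which bears a methyl group. Partner B is two carbons, C4 and C6, joined by a double bond. Two bonds form, C4-C9 and C6-N3, and one breaks, C9-N3, while C4-C6 drops to a single bond. The amino nitrogen moves from C9 to C6, and C4 takes its place on C9. At the transition state, the reacting atoms C4, C6, N3 and C9 form a ring of four atoms.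

The forecaster pictured a formal insertion of partner B into C9-N3, and it reasoned that a concerted cycle of four atoms would be an unfavourable geometry. The forecaster thought that the carbon-nitrogen bond would be strong and localised. It reasoned that partner B would be neither a good donor nor a good acceptor. It expected the orbital phases in the four-membered ring to resist smooth overlap on both forming bonds at once. The forecaster expected only modest help from the groups around C9. Positive character at C9 could spread into the conjugated framework, and the lone pair of N3 should be ready to begin bonding to C6. The forecaster judged that this help would leave the process costly.

For the geometry, the forecaster reasoned that the lone pair of N3 would be the best nucleophile in the system. It expected C6-N3 to be shorter than C4-C9 at the transition state. The forecaster pictured both new bonds partly formed and the old bond largely broken. It concluded that the transition state would sit midway along the path.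

Now we turn to the calculation. Barriers are counted from the complex of the two partners; unless something else is named they are given in electronic energy, in the gas phase, at M06-2X/def2-TZVP//B3LYP-D3(BJ)/def2-SVP. The calculation locates a saddle point with a single imaginary frequency of 241i cm-1, and the path has a single stage. For the climb we write down a barrier of 56.6 kcal/mol in electronic energy above the separated molecules at B3LYP-D3(BJ)/def2-SVP in the gas phase on one side of the board. Next to it goes a barrier of 62.1 kcal/mol in electronic energy above the complex of the two partners at M06-2X/def2-TZVP//B3LYP-D3(BJ)/def2-SVP in the gas phase. The blind forecast of 68.0 kcal/mol for the barrier in electronic energy above the complex of the two partners at M06-2X/def2-TZVP//B3LYP-D3(BJ)/def2-SVP in the gas phase lies 5.9 kcal/mol over the calculated value. The step as a whole comes out with a -15.6 kcal/mol reaction energy in electronic energy between the minima at the two ends of the path at M06-2X/def2-TZVP//B3LYP-D3(BJ)/def2-SVP in the gas phase.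

Where does the climb go? The bill opens with 31.5 kcal/mol of electronic energy to distort partner A into its transition-state shape at B3LYP-D3(BJ)/def2-SVP in the gas phase. Beside it stands 33.2 kcal/mol of electronic energy to distort partner B into its transition-state shape at B3LYP-D3(BJ)/def2-SVP in the gas phase. The two partners then meet with an electronic interaction energy of -8.0 kcal/mol between the two distorted partners at the transition state at B3LYP-D3(BJ)/def2-SVP in the gas phase.

Now the geometry, beginning on the carbon side. The optimised structure has C4-C9 at 2.06 Å at the transition state. The forecast of 2.15 Å for C4-C9 is 0.09 Å longer than the calculated value and counts as a hit. On the nitrogen side we read C6-N3 at 1.56 Å. The forecast of 2.05 Å for C6-N3 is 0.49 Å longer than the calculated value. The bond that breaks runs from C9-N3 at 1.40 Å at the reactant end of the path to C9-N3 at 1.54 Å at the transition state. For the finished bonds we write C4-C9 at 1.52 Å at the product end of the path and C6-N3 at 1.46 Å.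

How far has each bond come? By bond order is meant the Wiberg bond order in the IAO basis, at B3LYP-D3(BJ)/def2-SVP. The saddle point carries a bond order of 0.46 for C4-C9 at the transition state, a bond order of 0.85 for C6-N3 and a bond order of 0.83 for C9-N3. The drawn double bond C4-C6 stands at a bond order of 1.08 for C4-C6. Counted along the way, C6-N3 has covered 83% of the way to its product bond order. C4-C9 has covered 46% of the way to its product bond order, and C9-N3 has covered 26% of the way to its product bond order. The old bond, C9-N3, is thus less broken at the transition state than the forecaster pictured. Turning to the motion at the saddle point, of the stretching of the three forming and breaking bonds in the imaginary mode, C4-C9 makes up 91%. Now the place of the saddle point on the path. The three forming and breaking bonds have made 52% of their change in bond order on average at the transition state. The blind forecast that the transition state would be central holds: this is a central transition state.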